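Bonds to make and break, read straight off the scheme: `CO[CH2:8][C@H:1](C)[O:3][C:7](SC)=[S:4]>>CO/[CH:8]=[CH:1]\C.CS[C:7](=[O:3])[SH:4]`. The step drawn here, read from left to right, is a Chugaev elimination.

Start with the single molecule on the left, a xanthate. C8 is a methylene carbon carrying the methoxy group, and H8 is one of its two hydrogens. C8 is bonded to C1, a stereocentre, which bears a methyl group, a hydrogen and O3. O3 links C1 to C7, the thiocarbonyl carbon. C7 carries S4 as a double-bonded sulfur, and it also carries a methylthio group.

Now the bookkeeping. One bond forms: H8-S4. Two bonds break: H8-C8 and C1-O3. Three bonds change order: C8-C1 rises to a double bond, O3-C7 rises to a double bond, and C7-S4 drops to a single bond. H8 passes from C8 to S4, and O3 parts from C1 and remains on C7. The methoxy oxygen and the methylthio sulfur have no bond on this list. At the saddle point the reacting atoms form a ring of six atoms, running H8, S4, C7, O3, C1, C8.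

One molecule gives two. One product is an enol ether, whose new feature is the C8-C1 double bond: C8 bears the methoxy group and a hydrogen, C1 bears the methyl group and a hydrogen, and the methoxy and methyl groups are drawn on the same side. The stereocentre at C1 is gone. In the other product, C7 bears O3 as a carbonyl oxygen, a thiol sulfur S4 carrying the former H8, and the methylthio group.

Both barriers count from the reactant at its lowest located minimum, at B3LYP-D3(BJ)/def2-SVP, with geometries and harmonic frequencies of that level, as an ideal gas at 298.15 K and 1 atm; in this class one molecule passes through the saddle point. The Gibbs free energy of activation is the electronic barrier plus the changes in zero-point energy and thermal enthalpy, plus the entropy term, which is minus the temperature times the change in entropy. This reaction's barrier: 36.6 kcal/mol in electronic energy, 31.3 kcal/mol in free energy; the correction is -5.3 kcal/mol. The entropy term alone comes to -1.0 kcal/mol: a single molecule keeps its translation and nearly all its rotation on the way to the saddle point. In the 109 reactions counted for this class the median correction is -4.8 kcal/mol, four in five from -5.9 kcal/mol to -3.2 kcal/mol; here it lies inside that range. For a further reaction of the class: its electronic barrier less 4.8 kcal/mol, margin 1.6 kcal/mol: enough in at least four of five counted reactions. Here: 36.6 kcal/mol less 4.8 kcal/mol leaves 31.8 kcal/mol, against 31.3 kcal/mol computed: 0.5 kcal/mol apart, inside the margin.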